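`c1ccc([C:7]#[N+:10][N-:8][C:3]2=[C:5]([CH3:6])CCC2)cc1`

A phenyl ring sits on C7 and a methyl group on C5 in the reaction as drawn, `c1ccc([C:7]#[N+:10][N-:8][C:3]2=[C:5]([CH3:6])CCC2)cc1>>c1ccc(/[CH:7]=[N:10]/[N:8]=[C:3]2/CCC[C:5]2=[CH2:6])cc1`. The step drawn here, read from left to right, is a [1,6] shift of hydrogen from a methyl group, cis to the dipole on the far carbon of the vinyl group, to the nitrile carbon of an N-vinyl nitrile imine, giving an azine. This shift is one of two rival steps of this nitrile imine, and this calculation does not show it to beat the other, ring closure to a 4H-pyrazole. The molecule on the left is neutral overall and carries two formal charges: C7 is triply bonded to N10, which bears the positive charge, and N10 is joined to N8, which bears the negative charge. N8 is bonded to C3, a member of a five-membered all-carbon ring. C3 is doubly bonded to C5, its neighbour in that ring, and three methylene groups link C5 back to C3. The methyl carbon C6 carries three hydrogens, H6 among them. C7 carries no hydrogen on the left: its only partners are N10 and the phenyl ring. The molecule on the right is the azine, drawn with no formal charges. H6 passes from C6 to C7: H6-C7 is the new bond, and H6-C6 is lost. C6-C5 rises to a double bond, which lies outside the ring and makes C6 a methylene end with two hydrogens. C3-N8 rises to a double bond, and C5-C3 drops to a single bond. N10-C7 is drawn triple on the left and double on the right. On the right, C7 bears the former H6, the phenyl ring and N10. Each reaction energy is taken between the reactant and the product, each at its lowest located minimum; one set of geometries, optimised at B3LYP-D3(BJ)/def2-SVP, serves both levels; electronic energies in the gas phase are used throughout. This step's reaction energy is -21.0 kcal/mol at B3LYP-D3(BJ)/def2-SVP and -22.4 kcal/mol at B3LYP-D3(BJ)/def2-TZVP: the reaction energy shifts by -1.4 kcal/mol. Among the 99 steps counted for this class, the shift has its median at -1.4 kcal/mol; -1.9 kcal/mol to -0.7 kcal/mol holds eight of ten; this step is among those counted and lies inside that span. Given a further step of the class, its reaction energy at B3LYP-D3(BJ)/def2-SVP less 1.4 kcal/mol stands for the one at B3LYP-D3(BJ)/def2-TZVP, give or take 0.7 kcal/mol (how far that span reaches from its median); such a margin covers the move from one level to the other and says nothing of the error left at the second. Worked on this step, -21.0 kcal/mol less 1.4 kcal/mol makes -22.4 kcal/mol: the value at B3LYP-D3(BJ)/def2-TZVP, to the tenth; the rule aside, 1.4 kcal/mol separates the value at B3LYP-D3(BJ)/def2-SVP from the value at B3LYP-D3(BJ)/def2-TZVP.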